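Here is the drawing, all I have: `CN(C)C(=O)[CH:8]=[N+:5]=[N-:9].CC[C:2]#[CH:7]>>CC[C:2]1=[CH:7][N:9]=[N:5][C@@H:8]1C(=O)N(C)C`. The forecaster thought of one event that closes a ring through two new bonds. The step drawn here, read from left to right, is a 1,3-dipolar cycloaddition of a diazo compound to an alkyne. Partner A is `CN(C)C(=O)[CH:8]=[N+:5]=[N-:9]`, which bears N5, C8 and N9, and partner B is `[CH:7]#[C:2]CC`, which bears C2 and C7.

I read the atoms next. C8 carries the dimethylamide group and C2 carries the ethyl group. C7 is the terminal carbon of the triple bond and bears a hydrogen. N9 is the end nitrogen of the diazo group, and N5 is its middle nitrogen. C8-C2 forms. N9-C7 forms. C8-N5 drops to a single bond, and the triple bond C2-C7 ends up a double bond. The product ring holds C2, C7, N9, N5 and C8. That much I can fix from the drawing, so I commit to it.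

Now the forecaster's reasoning, one step at a time. It reasoned that the dimethylamide group would draw electron density from the dipole. The forecaster judged that this would make C8 the better-bonding end. The ethyl group was thought to make C2 the better partner for C8. The forecaster expected C8-C2 to be well along at the transition state. The forecaster reasoned that N9-C7 would trail because the terminal nitrogen should be a reluctant nucleophile. It guessed a tight C8-C2 distance and a clearly longer N9-C7 distance. The forecaster argued that a triple bond would be costly to distort, and that the gain would come only late. It guessed a figure for the barrier from that reasoning, counted from the complex of the two partners. The forecaster concluded that bond formation would stand partway and that the transition state would be central.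

I leave the forecast there and go to the calculation, one question at a time. The carbon-carbon bond comes up for me now. The optimised saddle point has C8-C2 at 2.23 Å at the transition state, on the way to C8-C2 at 1.50 Å at the product end of the path. The blind forecast of 2.25 Å for C8-C2 at the transition state proved 0.02 Å too long, which counts as a hit.

Next I take the nitrogen-carbon bond. The same structure carries N9-C7 at 2.28 Å and, further on, N9-C7 at 1.42 Å at the product end of the path. The blind forecast of 2.60 Å for N9-C7 at the transition state proved 0.32 Å too long.

Lengths are settled, and I move to bond orders. By bond order is meant the Wiberg bond order in the IAO basis, by charge the IAO charge, at B3LYP-D3(BJ)/def2-SVP. The bond order of C8-C2 at the transition state, 0.31, and that of N9-C7, 0.29, are about the same. The saddle point also has a bond order of 1.27 for C8-N5 at the transition state, a bond order of 2.53 for C2-C7 and a bond order of 2.28 for N5-N9. What does the path look like? The path has a single stage. How far have the new bonds come? C8-C2 stands at 30% of its change in bond order at the transition state, and N9-C7 stands at 25% of its change in bond order. The two forming bonds have made 28% of their change in bond order on average, and the calculation has a synchronicity of 0.91 at the transition state. The blind forecast that the transition state would be central does not hold: this is an early transition state.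

Now I turn to energies. Unless the sentence names something else, read every energy as electronic energy at ωB97M-V/def2-TZVP on geometries from B3LYP-D3(BJ)/def2-SVP in the gas phase and every barrier as measured from the complex of the two partners. I begin with the frontier orbitals of the two partners. The gap from the HOMO of partner B to the LUMO of partner A at B3LYP-D3(BJ)/def2-SVP, 5.3 eV, is smaller than the gap from the HOMO of partner A to the LUMO of partner B at B3LYP-D3(BJ)/def2-SVP, 7.5 eV. Then I split the saddle point into its parts. The electronic distortion energy of partner A at B3LYP-D3(BJ)/def2-SVP in the gas phase, 22.8 kcal/mol, is larger than that of partner B, 10.1 kcal/mol. Beside those two stands an electronic interaction energy of -16.7 kcal/mol between the two distorted partners at the transition state at B3LYP-D3(BJ)/def2-SVP in the gas phase. I look at the far end of the path, where the calculation has a -48.9 kcal/mol reaction energy at ωB97M-V/def2-TZVP//B3LYP-D3(BJ)/def2-SVP in the gas phase, in electronic energy, between the minima at the two ends of the path.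

One question remains, the height of the climb. With the saddle point and the minima on both sides kept as optimised at B3LYP-D3(BJ)/def2-SVP, the barrier in electronic energy above the complex of the two partners in the gas phase comes to 19.6 kcal/mol at B3LYP-D3(BJ)/def2-SVP, 20.1 kcal/mol at B3LYP/6-31G(d), 19.8 kcal/mol at PBE0-D3(BJ)/def2-TZVP, 24.2 kcal/mol at ωB97X-D/def2-TZVP and 22.0 kcal/mol at ωB97M-V/def2-TZVP. The blind forecast of 17.0 kcal/mol for the barrier in electronic energy above the complex of the two partners at ωB97M-V/def2-TZVP//B3LYP-D3(BJ)/def2-SVP in the gas phase proved 5.0 kcal/mol too low.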